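`C#[C:2][C@@H:1](C)[C:8](N)=[O:4]`

An ethynyl group, a methyl group and a hydrogen sit on C1, and its fourth neighbour is C8, the carbonyl carbon of a primary amide, in the reactant `C#C[C@@H](C)C(N)=O`; the step is drawn as `C#[C:2][C@@H:1](C)[C:8](N)=[O:4]>>C#[C:2][O:4]/[C:8](N)=[CH:1]/C`. A class means here the same pattern of bonds that form, break or change their order, between the same elements; its members are steps of two public data sets, computed anew. C2 is the inner carbon of the ethynyl group, joined to C1 by a single bond and to the terminal carbon by a triple bond. C8 bears the amino group and, through a double bond, the oxygen O4. Read along the labels, the reacting atoms make an open chain: C2 on C1, C1 on C8, C8 on O4, with C2 and O4 as its two ends. C1 is a stereocentre as drawn. One molecule reacts, nothing is added or removed, and reactant and product are isomers. The C1-C2 bond breaks and the C2-O4 bond forms, so the ethynyl group passes from carbon to oxygen. In the same step C1-C8 rises to a double bond and C8-O4 drops to a single bond. At the saddle point the reacting atoms C1, C2, O4 and C8 form a ring of four atoms. The terminal carbon, the amino group, the methyl group and the hydrogen on C1 stay attached to their atoms throughout. In the product `C#[C:2][O:4]/[C:8](N)=[CH:1]/C`, O4 bridges C8 and the ethynyl group, C8 bears the amino group and O4 beside its new double bond to C1, and C1 bears the hydrogen and the methyl group, with no stereocentre left and the double bond drawn with a defined geometry. Gas phase, electronic energies, barriers from the minimum at the reactant end of the path; the geometries come from B3LYP-D3(BJ)/def2-SVP. At M06-2X/def2-TZVP this step's barrier is 91.7 kcal/mol, at ωB97M-V/def2-TZVP 91.0 kcal/mol: a move by -0.7 kcal/mol. Eight of ten of the 241 steps of its class computed alike show a move between -1.3 kcal/mol and +0.7 kcal/mol, with a median of -0.4 kcal/mol: this step lies inside that span. A small median move, -0.4 kcal/mol: what counts on a next step of this class computed alike is the allowance, 1.1 kcal/mol around the barrier at M06-2X/def2-TZVP with the median added: it held in eight of ten or more of these steps. This step's own sum, 91.3 kcal/mol, misses its barrier at ωB97M-V/def2-TZVP by 0.3 kcal/mol: within the allowance; without the median added the miss is 0.7 kcal/mol; this step is one of the 241 steps counted.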